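`O=C[C:1]1=[C:3](Cl)[CH2:5][S:9](=O)(=O)[CH2:8]1>>O=C[C:1]([C:3](Cl)=[CH2:5])=[CH2:8].O=[S:9]=O`

`C[Si](C)(C)[C:1]1=[C:3](Cl)[CH2:5][S:9](=O)(=O)[CH2:8]1>>C[Si](C)(C)[C:1]([C:3](Cl)=[CH2:5])=[CH2:8].O=[S:9]=O`

As drawn, from left to right, either reaction is a cheletropic loss of sulfur dioxide from a 3-sulfolene to a diene.

Both the formyl member and the trimethylsilyl member start from the same five-membered ring of four carbon atoms and one sulfur atom. In each reactant the ring runs C1, C3, C5, S9, C8 and back to C1. C1 and C3 share the ring's carbon-carbon double bond, C3 carries a chlorine atom, C5 and C8 are methylene carbons, and S9 bears two oxygen atoms, each doubly bonded. Two bonds break in both reactions, C5-S9 and C8-S9, and none forms between separate atoms. In the carbon chain that remains, C5-C3 rises to a double bond, C1-C8 rises to a double bond and C3-C1 drops to a single bond. The one group that differs stands on C1. The formyl member has there a carbon atom doubly bonded to oxygen and bearing one hydrogen; the trimethylsilyl member has a silicon atom bearing three methyl groups. C1 is an end of neither breaking bond; it is directly bonded to C3 and to C8, one end of C8-S9, and it stands two bonds from S9. The products in each case are sulfur dioxide, made up of S9 and its two oxygen atoms, and an open-chain diene with methylene ends at C5 and C8, the chlorine atom on C3 and the varied group on C1.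

At 1.0 kcal/mol or less a gap counts as too close to call; for either member a barrier is the height above the reactant at its lowest located minimum; the energies at both levels rest on the geometries optimised at B3LYP-D3(BJ)/def2-SVP; electronic energy and the gas phase apply to every barrier here. The formyl member's barrier stands at 21.5 kcal/mol and the trimethylsilyl member's at 20.1 kcal/mol at B3LYP-D3(BJ)/def2-SVP, a gap of 1.4 kcal/mol with the trimethylsilyl member as the lower. At ωB97M-V/def2-TZVP, the formyl member has a barrier of 35.5 kcal/mol and the trimethylsilyl member one of 34.9 kcal/mol; the gap, 0.6 kcal/mol, is too close to call. From B3LYP-D3(BJ)/def2-SVP to ωB97M-V/def2-TZVP the formyl member's barrier moves by +14.0 kcal/mol and the trimethylsilyl member's by +14.8 kcal/mol; the gap between the two, counted as the trimethylsilyl member's barrier less the formyl member's, changes from -1.4 kcal/mol to -0.6 kcal/mol, by 0.8 kcal/mol. Among 397 counted pairs that 293 reactions of the class form, by size, the median move is 13.9 kcal/mol for a barrier and 0.6 kcal/mol for a gap, and eight gaps of ten move by 1.1 kcal/mol or less; the order that is called at B3LYP-D3(BJ)/def2-SVP, in 225 pairs, stands at ωB97M-V/def2-TZVP in 188, is turned round in none and is too close to call in 37; this pair is one of those counted. With a further pair of the class in view, the estimate of the gap at ωB97M-V/def2-TZVP is the gap at B3LYP-D3(BJ)/def2-SVP, to within 1.1 kcal/mol in eight cases of ten; a single barrier is another matter: its median move, 13.9 kcal/mol, is at least twice the gap's, 0.6 kcal/mol; these numbers leave aside how near either level comes to the truth. This pair's gap moves by 0.8 kcal/mol, within the allowance of 1.1 kcal/mol; the pair's order, called at B3LYP-D3(BJ)/def2-SVP, comes too close to call at ωB97M-V/def2-TZVP.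

How often such an estimate holds was counted on some computed cases of the class; for further cases it may hold less often.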